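Which has travelled further by the saddle point, the new bond to sulfur or the old bond to oxygen? Here is the reaction as drawn: `C[C:1](C)=[CH:9][CH2:8][O:4][S@@:2](=O)c1ccccc1F>>C[C:1](C)([CH:9]=[CH2:8])[S:2](=O)(c1ccccc1F)=[O:4]`. The step drawn here, read from left to right, is a [2,3] rearrangement of an allyl sulfinate to an allyl sulfone.

Look at the left side with me. S2 carries the fluorophenyl ring, one doubly bonded oxygen and O4, and O4 links it to the methylene carbon C8. C8 is joined to C9, and a double bond runs from C9 to C1, which bears two methyl groups. Now look at the right side: S2 is bonded to C1, and O4 stays on sulfur. What has to happen? C1-S2 forms and C8-O4 breaks. In the same step, C1-C9 drops to a single bond, C9-C8 rises to a double bond and O4-S2 rises to a double bond. So sulfur ends up on the carbon at the other end of the three-carbon chain from the one that held oxygen.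

Three things are open for you now. How long are the two bonds at the transition state? How far has each come? How high is the climb?

Take the lengths. The bond that must break gives you one reference, with a C8-O4 distance of 1.45 Å at the reactant end of the path. The bond that must form gives you another, with a C1-S2 distance of 1.89 Å at the product end of the path. The reacting atoms form a ring of five atoms at the transition state, and the optimised structure has C1-S2 at 2.61 Å and C8-O4 at 2.11 Å at the transition state.

Now, how far has each bond come? By bond order is meant the Wiberg bond order in the IAO basis, by charge the IAO charge, at B3LYP-D3(BJ)/def2-SVP. C1-S2 has covered 24% of the way to its product bond order at the transition state, while C8-O4 has covered 65% of the way to its product bond order. That settles our opening question: at the transition state, C8-O4 is further along than C1-S2. And the sequence along the path? Along the path C8-O4 changes before C1-S2. Does an intermediate interrupt this? The path runs in one stage. Where does the saddle point lie? The two forming and breaking bonds have made 44% of their change in bond order on average at the transition state, and the saddle point is central.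

What happens to the charge on the sulfur-oxygen link? For O4 the calculation has a charge of -0.56 e on O4 at the reactant end of the path against a charge of -0.76 e on O4 at the transition state. For S2 it has a charge of 1.25 e on S2 at the reactant end of the path against a charge of 1.41 e on S2 at the transition state.

So how high is the climb? What follows is electronic energy at ωB97M-V/def2-TZVP on geometries from B3LYP-D3(BJ)/def2-SVP in the gas phase, with each barrier counted from the minimum at the reactant end of the path, wherever nothing else is named. The step needs a barrier that comes to 32.6 kcal/mol in electronic energy above the minimum at the reactant end of the path at ωB97M-V/def2-TZVP//B3LYP-D3(BJ)/def2-SVP in the gas phase. And where does it end? It ends with a reaction energy of -7.2 kcal/mol in electronic energy between the minima at the two ends of the path at ωB97M-V/def2-TZVP//B3LYP-D3(BJ)/def2-SVP in the gas phase.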